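Look at the ring as drawn before anything else: `O=[c:7]1[n:3][cH:8][nH:1][cH:2][cH:4]1`. It is a ring of six atoms. C7 carries the carbonyl oxygen and is joined to N3 on one side and to C4 on the other. N1 bears a hydrogen and stands between C8 and C2. C4 and C2 are neighbours, each with one hydrogen.

What comes out of it? The whole change is `O=[c:7]1[n:3][cH:8][nH:1][cH:2][cH:4]1>>[CH:4]#[CH:2].O=[C:7]=[N:3][CH:8]=[NH:1]`. C4 and C2 leave as `[CH:4]#[CH:2]`, and the other four ring atoms, with the oxygen, stay in one chain, `[NH:1]=[CH:8][N:3]=[C:7]=O`. Which bonds must go for that? Two bonds break: C7-C4 breaks, and C2-N1 breaks. No bond forms. At the saddle point the reacting atoms form a ring of six atoms.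

You now have the step, and the geometry comes next. The saddle point and the minima on both sides were optimised at B3LYP-D3(BJ)/def2-SVP in the gas phase; each other level is a single point on those geometries. Two questions are open. How high is the saddle point at the geometry's own level? And what does each of the other levels make of the same climb?

One convention, said once for everything below: unless something else is named, an energy here is an electronic energy at B3LYP-D3(BJ)/def2-SVP in the gas phase, and a barrier is counted from the minimum at the reactant end of the path.

Take the barriers in the order of the names, you will see all three side by side: the barrier in electronic energy above the minimum at the reactant end of the path in the gas phase, always with the saddle point and the minima on both sides as optimised at B3LYP-D3(BJ)/def2-SVP, comes to 83.8 kcal/mol at B3LYP-D3(BJ)/def2-SVP, 84.0 kcal/mol at B3LYP/def2-SVP and 84.1 kcal/mol at M06-2X/def2-TZVP.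

Now the reaction energies, in the same order. The geometry's own level has a reaction energy in electronic energy between the minima at the two ends of the path at B3LYP-D3(BJ)/def2-SVP in the gas phase that comes to 59.9 kcal/mol. With the dispersion term left out, you get a reaction energy in electronic energy between the minima at the two ends of the path at B3LYP/def2-SVP//B3LYP-D3(BJ)/def2-SVP in the gas phase that comes to 57.0 kcal/mol. The third level returns a reaction energy in electronic energy between the minima at the two ends of the path at M06-2X/def2-TZVP//B3LYP-D3(BJ)/def2-SVP in the gas phase that comes to 56.7 kcal/mol.

What does the dispersion term do to the climb? Here, at B3LYP-D3(BJ)/def2-SVP, in electronic energy, the D3(BJ) dispersion term moves the barrier, counted from the minimum at the reactant end of the path, by 0.2 kcal/mol, which counts as about the same. And the change of level? For this saddle point, set against B3LYP-D3(BJ)/def2-SVP, M06-2X/def2-TZVP//B3LYP-D3(BJ)/def2-SVP moves the barrier, counted from the minimum at the reactant end of the path, by 0.4 kcal/mol, which counts as about the same, both in electronic energy in the gas phase.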